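The ring of atoms in which the bonds change is the six-membered one that the labels mark in `o1[cH:4][cH:8][cH:1][cH:6]1.C[C:2](c1ccc(OC(F)(F)F)cc1)=[S:5]>>C[C@:2]1(c2ccc(OC(F)(F)F)cc2)[C@H:4]2O[C@H:6]([CH:1]=[CH:8]2)[S:5]1`. The step drawn here, read from left to right, is a hetero-Diels-Alder reaction of a diene with a thiocarbonyl compound.

What are the two molecules on the left? One is furan, `[cH:1]1[cH:8][cH:4]o[cH:6]1`, a five-membered ring of four carbons and one oxygen. Its carbons C4, C8, C1 and C6 are the diene: read with localised bonds, C4-C8 and C1-C6 are double and C8-C1 is single. The other is the thiocarbonyl compound `C[C:2](=[S:5])c1ccc(OC(F)(F)F)cc1`, whose double bond C2-S5 brings the remaining two atoms of the ring.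

What sits at these atoms? C2 carries a methyl group and a phenyl ring, and that phenyl ring bears a trifluoromethoxy group para to C2. S5 carries no further group. C4 and C6 each bear one hydrogen, and the furan oxygen links them. C8 and C1 each bear one hydrogen as well.

What stands on the right? One bicyclic molecule, `C[C@@:2]1(c2ccc(OC(F)(F)F)cc2)[S:5][C@H:6]2[CH:1]=[CH:8][C@@H:4]1O2`, with stereocentres at C2, C4 and C6 as drawn.

Which bonds are new there, and which are gone? Two bonds form: C4-C2 and C6-S5. The drawing breaks no bond outright, and the change on the old bonds is one of order. C2-S5 drops to a single bond. C4-C8 and C1-C6 each drop to a single bond, and C8-C1 rises to a double bond.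

Both reaction energies are taken between the separate, relaxed molecules of the two sides, the reactant side's energy being taken off the product side's; geometries, harmonic frequencies and energies are all computed at B3LYP-D3(BJ)/def2-SVP in the gas phase; the class is one in which two molecules become one. The correction of this step is +2.9 kcal/mol: its reaction energy is -3.2 kcal/mol in electronic energy and -0.3 kcal/mol with zero-point energy. The correction is a change in zero-point energy, the energy that every vibration keeps even at absolute zero: where two molecules join, part of their translation and rotation turns into new vibrations, which add to the product side's zero-point energy. For the 30,156 computed steps of whatever class in which two molecules become one, the largest with 28 non-hydrogen atoms, the corrections have their median at +4.5 kcal/mol; +3.4 kcal/mol to +5.6 kcal/mol holds four in five; where no class is known, the rule by the count of molecules serves: add 4.5 kcal/mol to the electronic reaction energy and keep a margin of 1.1 kcal/mol. That margin comes from the classes counted, most of them cycloadditions, and holds less often outside them. The 160 steps counted for this class have their median correction at +3.9 kcal/mol, and four in five of the corrections lie between +3.1 kcal/mol and +4.7 kcal/mol; the step told here stands under that range. To estimate the reaction energy with zero-point energy of a further step of this class, add 3.9 kcal/mol to its electronic reaction energy and allow a margin of 0.8 kcal/mol, and at least four in five of the counted corrections lie that near the median; both margins are on the correction between the two kinds of energy, neither on the level's own error. Here the rule by the count of molecules yields 1.3 kcal/mol and the calculation -0.3 kcal/mol: a gap of 1.6 kcal/mol, outside that rule's margin of 1.1 kcal/mol. The class's rule yields -3.2 kcal/mol plus 3.9 kcal/mol, that is 0.7 kcal/mol, and leaves 1.0 kcal/mol to the computed -0.3 kcal/mol: outside the class's margin of 0.8 kcal/mol; of the two the class's rule lands nearer.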